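`NC(=O)[C@H:9]1[CH:4]=[CH:3][CH:8]=[CH:6]1`

Notes to self on the hydrogen shift in the cyclopentadiene carboxamide. Bonds made and broken: H9-C9 breaks and H9-C6 forms. That is the whole hydrogen part of it. H9 leaves the ring carbon that bears the amide group and ends up on the neighbouring ring carbon.

Full reaction with labels: `NC(=O)[C@H:9]1[CH:4]=[CH:3][CH:8]=[CH:6]1>>NC(=O)[C:9]1=[CH:4][CH:3]=[CH:8][CH2:6]1`. In the reactant `NC(=O)[CH:9]1[CH:4]=[CH:3][CH:8]=[CH:6]1` the carbon C9 carries the amide group and H9, and the two double bonds of the five-membered ring are C4-C3 and C8-C6. In the product `NC(=O)[C:9]1=[CH:4][CH:3]=[CH:8][CH2:6]1` the carbon C6 has become the methylene position. The double bonds have to move along with the hydrogen. C9-C4 rises to a double bond. C3-C8 rises to a double bond. C4-C3 drops to a single bond. C8-C6 drops to a single bond. So the amide group now stands on a double-bonded carbon of the diene, where it had stood on the saturated carbon. In the transition state, the amide carbonyl group is filed as s-trans to the forming double bond beside it.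

The saddle point and the minima on both sides were optimised at B3LYP-D3(BJ)/def2-SVP in the gas phase. Every other level here is a single point on those geometries.

Questions I want answered for later use. How high is the barrier for moving H9 across? What does each of the other levels give for this same saddle point? What is the reaction energy at each of them? By how much does each level shift the barrier against the geometry's own level?

Convention to fix before any energy: barriers are counted from the reactant at its lowest located minimum; unless something else is named they are given in electronic energy, in the gas phase, at B3LYP-D3(BJ)/def2-SVP.

Barriers, all four levels side by side: on the geometries optimised at B3LYP-D3(BJ)/def2-SVP, the saddle point's and those of the minima on both sides, the barrier in electronic energy above the reactant at its lowest located minimum in the gas phase comes to 22.7 kcal/mol at B3LYP-D3(BJ)/def2-SVP, 22.9 kcal/mol at M06-2X/6-311+G(d,p), 23.5 kcal/mol at ωB97M-V/def2-TZVP and 23.6 kcal/mol at ωB97X-D/def2-TZVP.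

Reaction energies next, in the same order of levels. The geometry's own level yields a reaction energy in electronic energy between the separate, relaxed molecules of the two sides at B3LYP-D3(BJ)/def2-SVP in the gas phase that comes to -4.9 kcal/mol. The second level in the series has a reaction energy in electronic energy between the separate, relaxed molecules of the two sides at M06-2X/6-311+G(d,p)//B3LYP-D3(BJ)/def2-SVP in the gas phase that comes to -3.5 kcal/mol. Then comes a reaction energy in electronic energy between the separate, relaxed molecules of the two sides at ωB97M-V/def2-TZVP//B3LYP-D3(BJ)/def2-SVP in the gas phase that comes to -3.6 kcal/mol. The fourth entry is a reaction energy in electronic energy between the separate, relaxed molecules of the two sides at ωB97X-D/def2-TZVP//B3LYP-D3(BJ)/def2-SVP in the gas phase that comes to -4.1 kcal/mol.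

Now the shifts of the barrier, one level per line. In electronic energy in the gas phase, the change from B3LYP-D3(BJ)/def2-SVP to M06-2X/6-311+G(d,p)//B3LYP-D3(BJ)/def2-SVP moves the barrier, counted from the reactant at its lowest located minimum, by 0.1 kcal/mol, which counts as about the same. In electronic energy in the gas phase, the change from B3LYP-D3(BJ)/def2-SVP to ωB97M-V/def2-TZVP//B3LYP-D3(BJ)/def2-SVP moves the barrier, counted from the reactant at its lowest located minimum, by 0.8 kcal/mol, which counts as about the same. In electronic energy in the gas phase, the change from B3LYP-D3(BJ)/def2-SVP to ωB97X-D/def2-TZVP//B3LYP-D3(BJ)/def2-SVP moves the barrier, counted from the reactant at its lowest located minimum, by 0.8 kcal/mol, which counts as about the same.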